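`C[C:5](=[O:4])/[CH:9]=[C:8](/c1ccoc1)[CH3:1]`

A: Start with the enone as drawn. C5 carries a methyl group and the carbonyl oxygen O4. C9 links C5 to C8, and C8 carries a furan ring and the methyl carbon C1, which holds H1.

B: What is drawn to happen to those atoms?

A: Drawn in full, the step is `C[C:5](=[O:4])/[CH:9]=[C:8](/c1ccoc1)[CH3:1]>>C/[C:5]([OH:4])=[CH:9]/[C:8](c1ccoc1)=[CH2:1]`.

B: Which bonds must change?

A: H1-O4 forms and H1-C1 breaks. C1-C8 rises to a double bond and C5-O4 drops to a single bond. C9-C5 rises to a double bond and C8-C9 drops to a single bond. On the right, C1 is a methylene end on C8 and O4 is a hydroxyl oxygen on C5. The furan ring stays on C8 and the methyl group stays on C5.

B: And the name of the step?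

A: The step drawn here, read from left to right, is a [1,5] sigmatropic shift of hydrogen from a methyl group, cis to the carbonyl group, to the oxygen of an enone or enal, giving a dienol.

B: What would one expect from these structures alone?

A: The forecaster mistook H1-C1, which is allylic and so activated, for a strong and unactivated bond to break, and it guessed its barrier from that. It expected the loss of the carbonyl group to make the step uphill. An uphill step should place the transition state toward the product side, so the forecaster judged it to be late. The forecaster expected H1 to sit closer to O4 than to C1 at the saddle point, with H1-C1 the more advanced change. It pictured a single concerted motion with no intermediate.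

B: Set the terms before we follow the path.

A: Unless the sentence names something else, read every energy as electronic energy at B3LYP-D3(BJ)/def2-SVP in the gas phase and every barrier as measured from the minimum at the reactant end of the path. The bond orders are of Wiberg's kind, in the IAO basis.

B: Where does the transition state lie?

A: The transition state is reached at 42% of the stretch of the path in which the bonds change. The blind forecast that the transition state would be late does not hold: judged by how far the bond changes have come at the transition state, 53% on average (under 40% early, over 60% late), the transition state is central; the per cent of the stretch says where it lies on the way, which is another measure.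

B: How high is it?

A: The calculation gives a 28.6 kcal/mol barrier in electronic energy above the minimum at the reactant end of the path at ωB97M-V/def2-TZVP//B3LYP-D3(BJ)/def2-SVP in the gas phase. Beside it stands a 26.4 kcal/mol barrier in electronic energy above the minimum at the reactant end of the path at B3LYP-D3(BJ)/def2-SVP in the gas phase. The blind forecast of 34.0 kcal/mol for the barrier in electronic energy above the minimum at the reactant end of the path at B3LYP-D3(BJ)/def2-SVP in the gas phase proved 7.6 kcal/mol too high.

B: Do H1-C1 and H1-O4 change together or one after the other?

A: At the transition state, H1-C1 and H1-O4 are about equally far along. H1-C1 is half changed at 40% of the stretch of the path in which the bonds change, and H1-O4 is half changed at 42% of that stretch. The blind forecast that H1-C1 would change before H1-O4 along the path stays open: the calculation does not settle it.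

B: What do H1-O4 and H1-C1 look like beyond the saddle?

A: Look at H1 between O4 and C1: the point at 51% of the stretch of the path in which the bonds change has an electronic energy at B3LYP-D3(BJ)/def2-SVP in the gas phase of 23.9 kcal/mol above the minimum at the reactant end of the path, with 1.10 Å for H1-O4 (bond order 0.58), 1.53 Å for H1-C1 (0.26).

B: And H1 further on?

A: Around H1, the point at 98% of that stretch has an energy of 14.2 kcal/mol, with 0.98 Å for H1-O4 (bond order 0.77), 1.90 Å for H1-C1 (0.07). The path goes on beyond the point at 98% of that stretch: the energy there is still 3.5 kcal/mol above the minimum at the product end of the path. The step has a reaction energy that comes to 10.7 kcal/mol in electronic energy between the minima at the two ends of the path at B3LYP-D3(BJ)/def2-SVP in the gas phase.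

B: Does the path run in one stage or in several?

A: The blind forecast that the path would run in one stage holds: the path has a single stage.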